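Which groups sit on the reacting atoms of `[Cl:5][C:4][Cl:8].CC(C)(c1ccc(Br)cc1)[C:3]#[CH:7]>>CC(C)(c1ccc(Br)cc1)[C:3]1=[CH:7][C@:4]1([Cl:5])[Cl:8]`? Start with C4, the carbene carbon. It carries two chlorine atoms, Cl5 and Cl8, and nothing else: you count two neighbours and no hydrogen. Now turn to the other reactant. Its reacting atoms are C3 and C7, joined by a triple bond. What does C7 carry? One hydrogen. It is the terminal end of the alkyne. And C3? It carries no hydrogen, and its one substituent is a quaternary carbon. That quaternary carbon bears two methyl groups and a phenyl ring, and the ring has a bromine atom at the position opposite the attachment. The two ends of the triple bond therefore carry very different groups: a hydrogen on C7, a branched carbon on C3.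

The step drawn here, read from left to right, is an addition of a singlet carbene to an alkyne (a cyclopropene forms).

What changes between the left side and the right? Two bonds form: C4-C7 and C4-C3. Each of them joins the carbene carbon to one end of the alkyne. C3-C7 is a triple bond on the left and a double bond on the right. The product holds a three-membered ring, and the double bond lies inside that ring.

Does anything leave? Nothing does. You can check this atom by atom, so count the neighbours on each side. C4 has two on the left, Cl5 and Cl8, and four on the right, Cl5, Cl8, C3 and C7. C3 has two on the left, C7 and the quaternary carbon, and three on the right, C7, C4 and the quaternary carbon. C7 has two on the left, C3 and its hydrogen, and three on the right, C3, C4 and that same hydrogen. The two methyl groups, the phenyl ring and its bromine atom stand the same on both sides, with the quaternary carbon now attached to the ring of the product.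

So the whole change sits at C3, C4 and C7. How far along its path does the saddle point of this step lie, and where does that stand among steps of its class?

A bond's progress is the share made of its change in Wiberg bond order from end to end of the path; the energies, electronic, in the gas phase, at B3LYP-D3(BJ)/def2-SVP, count from the complex of the two partners. The step has a barrier of 3.6 kcal/mol and a reaction energy of -67.3 kcal/mol. The saddle point has C4-C7 at 2.61 Å (bond order 0.25) and C4-C3 at 2.17 Å (bond order 0.27). At the saddle point the two forming bonds have come 25% of their way on the mean; its class, 45 steps computed alike, has a median of 26%, with eight of ten from 18% to 31%: this step lies inside that span. Up to a reaction energy of -66.8 kcal/mol, their median, these steps make up the more downhill half, with saddle points at a median of 26%; the other half at 24%: 2 points apart, the more downhill half the further along, but step by step the tie runs the other way (a correlation of +0.56 between reaction energy and progress): in this class the two halves do not part clearly; this step is of the more downhill half. Over 87 classes computed alike the classes' saddle points lie at a median of 27% in the most downhill third of the classes, by their median reaction energies (-107.9 kcal/mol to -31.5 kcal/mol), of 39% in the middle third and of 51% in the third at the uphill end (-9.5 kcal/mol to +39.7 kcal/mol); this step's class, at -66.8 kcal/mol, stands in the first third; for related steps textbooks know this direction, the more downhill the earlier the saddle point, as the Hammond postulate; inside this step's own class, as said, the halves do not show it. Eight of ten or more of the steps of this step's class keep within 8 points of its median; allow for as much on a next step of the class.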